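Question: how high is the barrier of this step, and how does that number depend on the kind of energy, the level and the medium?

In `[CH2:1]=[N+:6]([O-:8])C1CC1`, the methylene end C1 is bound to N6, which also bears the cyclopropyl group and O8; the formal charges are positive on N6 and negative on O8. In `[CH2:4]=[CH:2]N(C)C`, C2 carries the dimethylamino group and is double-bonded to the methylene end C4. The step as drawn is `C1CC1[N+:6](=[CH2:1])[O-:8].CN(C)[CH:2]=[CH2:4]>>CN(C)[C@H:2]1[O:8][N:6](C2CC2)[CH2:1][CH2:4]1`. The new bonds are C1-C4 and O8-C2, and the product holds a five-membered ring. C1-N6 drops to a single bond, and C4-C2 drops to a single bond too.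

The step drawn here, read from left to right, is a 1,3-dipolar cycloaddition of a nitrone to an alkene.

From the structures alone, the forecaster reasoned that the dimethylamino group would push electron density onto C4. The forecaster judged that C1 would be the electrophilic end of the dipole. It thought that a nitrone unsubstituted at carbon would be a willing partner. The forecaster expected a low barrier from this pairing. For the reaction energy, the forecaster reasoned that two pi bonds would give way to two new single bonds. It thought that the nitrone would give up little stabilization. It expected the alkene to lose only the conjugation of the nitrogen lone pair. The forecaster expected a strongly downhill step.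

The setting, unless another is named: electronic energy, ωB97M-V/def2-TZVP//B3LYP-D3(BJ)/def2-SVP, the gas phase, with a barrier measured from the separated molecules.

For the exo transition state, the calculation finds an 11.3 kcal/mol barrier in electronic energy above the separated molecules at ωB97M-V/def2-TZVP//B3LYP-D3(BJ)/def2-SVP in the gas phase. The blind forecast of 13.0 kcal/mol for the barrier in electronic energy above the separated molecules at ωB97M-V/def2-TZVP//B3LYP-D3(BJ)/def2-SVP in the gas phase turned out 1.7 kcal/mol too high, which counts as a hit.

The next kind of energy brings a 12.7 kcal/mol barrier in electronic energy with zero-point energy above the separated molecules at ωB97M-V/def2-TZVP//B3LYP-D3(BJ)/def2-SVP in the gas phase. Next in line stands a 12.2 kcal/mol barrier in enthalpy above the separated molecules at ωB97M-V/def2-TZVP//B3LYP-D3(BJ)/def2-SVP in the gas phase.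

The free energy of activation is the difference in Gibbs free energy between the saddle point and the starting molecules, the quantity that enters the rate of a step.

The first such value is a 25.0 kcal/mol barrier in free energy (harmonic, 1 atm) above the separated molecules at ωB97M-V/def2-TZVP//B3LYP-D3(BJ)/def2-SVP in the gas phase. The treatment of the low modes leads to a 25.8 kcal/mol barrier in free energy (low modes after Grimme, 1 atm) above the separated molecules at ωB97M-V/def2-TZVP//B3LYP-D3(BJ)/def2-SVP in the gas phase. The standard state then comes in, with a 23.1 kcal/mol barrier in free energy (harmonic, 1 M) above the separated molecules at ωB97M-V/def2-TZVP//B3LYP-D3(BJ)/def2-SVP in the gas phase. Both choices at once give a 23.9 kcal/mol barrier in free energy (low modes after Grimme, 1 M) above the separated molecules at ωB97M-V/def2-TZVP//B3LYP-D3(BJ)/def2-SVP in the gas phase.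

Now the levels of theory, side by side: the barrier in electronic energy above the separated molecules in the gas phase, always with the saddle point and the minima on both sides as optimised at B3LYP-D3(BJ)/def2-SVP, comes to 5.7 kcal/mol at B3LYP-D3(BJ)/def2-SVP, 12.0 kcal/mol at M06-2X/def2-TZVP, 5.0 kcal/mol at PBE0-D3(BJ)/def2-SVP, 8.4 kcal/mol at PBE0-D3(BJ)/def2-TZVP and 11.3 kcal/mol at ωB97M-V/def2-TZVP. Taken against the geometry's own level, in electronic energy in the gas phase, the change from B3LYP-D3(BJ)/def2-SVP to M06-2X/def2-TZVP//B3LYP-D3(BJ)/def2-SVP raises the barrier, counted from the separated molecules, by 6.3 kcal/mol. Likewise, in electronic energy in the gas phase, the change from B3LYP-D3(BJ)/def2-SVP to PBE0-D3(BJ)/def2-TZVP//B3LYP-D3(BJ)/def2-SVP raises the barrier, counted from the separated molecules, by 2.7 kcal/mol. For the third comparison, in electronic energy in the gas phase, the change from B3LYP-D3(BJ)/def2-SVP to PBE0-D3(BJ)/def2-SVP//B3LYP-D3(BJ)/def2-SVP moves the barrier, counted from the separated molecules, by 0.7 kcal/mol: the two values count as about the same.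

Solvent models come last, and at B3LYP-D3(BJ)/def2-SVP, in electronic energy, a conductor-like polarizable continuum model of toluene in place of the gas phase raises the barrier, counted from the separated molecules, by 1.2 kcal/mol; at B3LYP-D3(BJ)/def2-SVP, in electronic energy, the SMD (solvation model based on density) continuum model of toluene in place of the gas phase raises the barrier, counted from the separated molecules, by 1.7 kcal/mol. In turn, at B3LYP-D3(BJ)/def2-SVP, in electronic energy, a conductor-like polarizable continuum model of acetonitrile in place of the gas phase raises the barrier, counted from the separated molecules, by 2.3 kcal/mol; at B3LYP-D3(BJ)/def2-SVP, in electronic energy, the SMD (solvation model based on density) continuum model of acetonitrile in place of the gas phase raises the barrier, counted from the separated molecules, by 2.4 kcal/mol.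

The step leads on to the product. The path has a reaction energy that comes to -19.5 kcal/mol in electronic energy between the minima at the two ends of the path at B3LYP-D3(BJ)/def2-SVP in the gas phase. It also has a reaction energy that comes to -26.3 kcal/mol in electronic energy between the minima at the two ends of the path at ωB97M-V/def2-TZVP//B3LYP-D3(BJ)/def2-SVP in the gas phase. The step has a reaction energy that comes to -35.4 kcal/mol in electronic energy between the separate, relaxed molecules of the two sides at ωB97M-V/def2-TZVP//B3LYP-D3(BJ)/def2-SVP in the gas phase. The blind forecast of -33.0 kcal/mol for the reaction energy in electronic energy between the separate, relaxed molecules of the two sides at ωB97M-V/def2-TZVP//B3LYP-D3(BJ)/def2-SVP in the gas phase turned out 2.4 kcal/mol too high.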